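The ring in which the bonds change has five atoms, and a sceptic checks them one by one against the drawing: `[CH:8]#[N+:3][NH-:2].COC[C:4](c1ccccc1)=[O:7]>>COC[C@@:4]1(c2ccccc2)[NH:2][N:3]=[CH:8][O:7]1`. Read the left side slowly. C8 carries one hydrogen and is triply bonded to N3; N3 bears the formal positive charge; N2, bonded to N3, carries one hydrogen and the formal negative charge. The second molecule brings C4 and O7, joined by a double bond; C4 also holds a phenyl ring and a methoxymethyl arm, and both of those stay outside the ring.

Now the right side. Walk round the ring: C4, N2, N3, C8, O7, and back to C4. That walk shows what must happen: C8-O7 forms, N2-C4 forms, and O7-C4 drops to a single bond. C8-N3 is drawn triple on the left and double on the right. The formal charges are gone from the drawn product, and C4 now holds four different groups. The step drawn here, read from left to right, is a 1,3-dipolar cycloaddition of a nitrile imine to a carbonyl group.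

A drawing carries no energy, and the terms need fixing. Unless something else is named, an energy here is an electronic energy at B3LYP-D3(BJ)/def2-SVP in the gas phase and a barrier is counted from the complex of the two partners. Bond orders are Wiberg bond orders in the IAO basis.

Now test the drawing against the calculation. What distance separates C8 from O7, and N2 from C4, at the opening of the stretch? At 1% of the stretch of the path in which the bonds change, the electronic energy at B3LYP-D3(BJ)/def2-SVP in the gas phase is 5.1 kcal/mol above the complex of the two partners, with C8-O7 at 2.61 Å (bond order 0.04), N2-C4 at 2.55 Å (0.07).

Where does the transition state lie? The transition state comes at 45% of the stretch of the path in which the bonds change.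

How high does it stand, counted at two levels? The calculation gives a 12.1 kcal/mol barrier above the complex of the two partners, in electronic energy at B3LYP-D3(BJ)/def2-SVP in the gas phase. Beside it stands a 12.3 kcal/mol barrier above the complex of the two partners, in electronic energy at ωB97M-V/def2-TZVP//B3LYP-D3(BJ)/def2-SVP in the gas phase.

How much of their change have the two forming bonds made by that point? The two forming bonds have made 28% of their change in bond order at the transition state, on average: by that measure (under 40% early, over 60% late) it is early; where it lies on the way, in per cent of the stretch, is another measure. Along the path the bonds change in one stage.

Take the same two pairs once more, past the transition state. What now lies between C8 and O7, and between N2 and C4? At 51% of the stretch of the path in which the bonds change, the electronic energy at B3LYP-D3(BJ)/def2-SVP in the gas phase is 11.7 kcal/mol above the complex of the two partners, with C8-O7 at 1.99 Å (bond order 0.35), N2-C4 at 2.13 Å (0.36).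

At 51% of that stretch the path is not yet at its end: the energy there lies 51.3 kcal/mol above the minimum at the product end of the path. For the whole step there is a reaction energy that comes to -39.6 kcal/mol between the minima at the two ends of the path, in electronic energy at B3LYP-D3(BJ)/def2-SVP in the gas phase.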